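Two bonds have to be made in `C1CC1[N+:3](=[CH2:1])[O-:7].CN(C)[C:5]#[N:9]>>CN(C)[C:5]1=[N:9][CH2:1][N:3](C2CC2)[O:7]1`: C1-N9, which joins the methylene carbon C1 to the terminal nitrogen N9, and O7-C5, which joins the oxygen O7 to the nitrile carbon C5. As drawn, from left to right, this step is a 1,3-dipolar cycloaddition of a nitrone to a nitrile. No bond is drawn as breaking outright; three bonds between the reacting atoms enter the account of bond orders instead. C1-N3 drops to a single bond. N9-C5 drops to a double bond, from the triple bond of the nitrile. N3-O7 is drawn as a single bond on both sides of the arrow.

The first partner, `[CH2:1]=[N+:3]([O-:7])C1CC1`, is the nitrone. Its N3 carries a formal positive charge and has three neighbours: C1, O7 and one ring carbon of a cyclopropyl group. C1 is a methylene end, with two hydrogens and no other substituent. O7 carries the formal negative charge and is bonded to N3 alone. The cyclopropyl group therefore stands on the central atom of the reacting unit, one bond away from both C1 and O7.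

The second partner, `CN(C)[C:5]#[N:9]`, is the nitrile. Its C5 bears a dimethylamino group, attached through the amino nitrogen, which carries two methyl groups. N9 is the terminal atom, bonded to C5 alone.

The product, `CN(C)[C:5]1=[N:9][CH2:1][N:3](C2CC2)[O:7]1`, contains a ring of five atoms, running from O7 through C5, N9, C1 and N3 and back to O7, and it carries no formal charge. In this ring C5 holds the dimethylamino group and is double-bonded to N9. N3 holds the cyclopropyl group and is singly bonded to C1 and O7. C1 is still a methylene, now standing between N3 and N9.

At the saddle point the reacting atoms C1, N3, O7, C5 and N9 form a ring of five atoms. The path followed down from there reaches the complex of the two partners at one end and the product at the other. How far along that path does the saddle point lie, and where does this step stand among others of its class?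

Counted from the complex of the two partners, the energies are electronic, at B3LYP-D3(BJ)/def2-SVP in the gas phase; how far a bond has come is measured by the share made of its change in Wiberg bond order from end to end of the path. 16.4 kcal/mol is the barrier, -25.5 kcal/mol the reaction energy. At the saddle point C1-N9 measures 2.07 Å (bond order 0.37) and O7-C5 measures 1.99 Å (bond order 0.35). 36%: so far, on the mean, the two forming bonds have come at the saddle point; over 57 steps of the class, computed alike, the median is 40%, and the middle eight tenths run from 36% to 42%: this step lies at the lower edge of that span, within a point of its end. Halved at the median of their reaction energies, -16.6 kcal/mol, these steps show a median of 39% at the saddle points of the more downhill half and of 41% in the other half: in this class the bonds have come less far at the saddle points of the more downhill steps; this step is of the more downhill half. The 154 classes computed alike, cut in three by their median reaction energies: in the most downhill third (-108.0 kcal/mol to -35.0 kcal/mol) the classes' saddle points lie at a median of 26%, in the middle third at 39%, in the third at the uphill end (-10.0 kcal/mol to +38.3 kcal/mol) at 51%; this step's class, at -16.6 kcal/mol, is of the middle third; for related steps textbooks know this direction, the more downhill the earlier the saddle point, as the Hammond postulate. A next step of this step's class has 4 points to allow for around the class's median: eight of ten or more of its steps keep within that; less far the more downhill that next step is.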